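Start with the groups in the drawing, `COC(=O)[N:2]=[N+:8]=[N-:9].C[C:6]#[C:1]C1OCCO1>>COC(=O)[n:2]1[n:8][n:9][c:6](C)[c:1]1C1OCCO1`. N2 carries a methoxycarbonyl group. N9, the end nitrogen, carries nothing, and N8 sits between the two. On the other molecule, C6 carries a methyl group, and C1 carries a ring carbon flanked by two oxygens. Partner A is `COC(=O)[N:2]=[N+:8]=[N-:9]`, which bears N2, N8 and N9, and partner B is `C[C:6]#[C:1]C1OCCO1`, which bears C1 and C6. As drawn, from left to right, this step is a 1,3-dipolar cycloaddition of an azide to an alkyne.

As a bench chemist, I read two bonds that have to form: N2-C1 and N9-C6. A new ring closes through them. The ends of the alkyne carry very different groups, and the ends of the azide differ too. Do both new bonds come along at the same pace? Where between the starting pair and the new ring does the saddle point lie? Which partner gives electrons to which?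

By bond order is meant the Wiberg bond order in the IAO basis, by charge the IAO charge, at B3LYP-D3(BJ)/def2-SVP. The optimised structure has 2.20 Å for N2-C1 and 2.14 Å for N9-C6 at the transition state. That same structure carries a bond order of 0.26 for N2-C1 and a bond order of 0.31 for N9-C6. In terms of progress, N2-C1 has made 22% of its change in bond order, and N9-C6 has made 24% of its change in bond order. N9-C6 and N2-C1 are about equally far along at the transition state. In the azide and the alkyne, the calculation has a bond order of 2.17 for N8-N9 at the transition state and a bond order of 2.45 for C1-C6. The saddle point is early, and along the path the bonds change in one stage.

What does the motion over the top look like? The structure has a single imaginary frequency of 379i cm-1. Within that mode, N2-C1 makes up 32% of the stretching of the two forming bonds in the imaginary mode, and N9-C6 makes up 68% of the stretching of the two forming bonds in the imaginary mode.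

Now the electrons. The gap from the HOMO of partner A to the LUMO of partner B at B3LYP-D3(BJ)/def2-SVP, 8.9 eV, is larger than the gap from the HOMO of partner B to the LUMO of partner A at B3LYP-D3(BJ)/def2-SVP, 5.5 eV. Which way does charge go on the way up? At the saddle point, partner B has given up 0.07 e of charge at the transition state, and partner A has taken up 0.07 e of charge at the transition state.

How high is the climb to this point? Energies are given in electronic energy at ωB97M-V/def2-TZVP//B3LYP-D3(BJ)/def2-SVP in the gas phase and a barrier is counted from the complex of the two partners, unless something else is named. The calculation arrives at a barrier of 26.3 kcal/mol at ωB97M-V/def2-TZVP//B3LYP-D3(BJ)/def2-SVP in the gas phase, in electronic energy, above the complex of the two partners. My next question concerns the flask: does a solvent change that height? For acetonitrile, the barrier, counted from the complex of the two partners, moves by 0.4 kcal/mol on the way from the gas phase into the SMD (solvation model based on density) continuum model of acetonitrile, at B3LYP-D3(BJ)/def2-SVP, in electronic energy: the two values count as about the same. For toluene, the barrier, counted from the complex of the two partners, moves by 0.1 kcal/mol on the way from the gas phase into the SMD (solvation model based on density) continuum model of toluene, at B3LYP-D3(BJ)/def2-SVP, in electronic energy: the two values count as about the same.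

Where does the step end, once the ring is closed? Past the saddle point comes a -59.0 kcal/mol reaction energy at ωB97M-V/def2-TZVP//B3LYP-D3(BJ)/def2-SVP in the gas phase, in electronic energy, between the minima at the two ends of the path.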